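I start where the forecaster started. The forecaster thought of a hydrogen shift across the diene of a six-membered carbon ring. I check that against the drawing. The reactant is `CCC(=O)[C:4]1=[CH:5][CH:8]=[CH:2]C[CH2:9]1`. The propanoyl group stands on C4. C4 is double-bonded to C5, and C8 is double-bonded to C2. C9 is the saturated ring carbon next to C4, and it carries H9. The product is `CCC(=O)[C:4]1=[CH:9]C[CH2:2][CH:8]=[CH:5]1`. There the former H9 stands on C2. H9-C9 breaks. H9-C2 forms. C9-C4 rises to a double bond and C4-C5 drops to a single bond. C5-C8 rises to a double bond and C8-C2 drops to a single bond. The propanoyl group still stands on C4, now an inner carbon of the new diene.

Now the forecaster's chain of thought. The forecaster reasoned that the ketone stays conjugated with the diene on both sides. It reasoned that reactant and product are therefore the same kind of molecule, so the step should be close to thermoneutral. From that the forecaster inferred a hydrogen shared almost equally between its two carbons. The transition state was expected to be central for this reason. The two partial bonds to H9 should then have almost equal lengths. The forecaster expected the forming bond to be marginally the longer one, because it thought that C9 would release its hydrogen a little later next to the carbon that bears the acyl group.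

On the barrier, the forecaster argued that the ring keeps C9 and C2 within reach of each other. It thought that the propanoyl group would act mainly through conjugation and would stabilise the delocalised transition state slightly. The forecaster judged shifts of this kind to be intrinsically demanding, because the hydrogen would have to stretch two partial bonds at once. It expected the preorganised ring to take a little off the value of an open-chain case.

That is the forecast. I move to the calculation, and I take geometry before energy.

I begin with the new bond. The optimised saddle point has an H9-C2 distance of 1.50 Å at the transition state. On this length, the forecast of 1.45 Å for H9-C2 came out 0.05 Å too short, which counts as a hit. I commit to that and go on.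

Next the old bond. At the start the calculation has an H9-C9 distance of 1.11 Å at the reactant end of the path. In the saddle-point structure I find an H9-C9 distance of 1.52 Å at the transition state. The forecast of 1.42 Å for H9-C9 came out 0.10 Å too short, which counts as a hit.

Lengths are done. How far has each bond come? I need a convention for that: the bond orders are of Wiberg's kind, in the IAO basis and the charges are IAO charges, at B3LYP-D3(BJ)/def2-SVP. With it, H9-C2 stands at 48% of its change in bond order at the transition state, and H9-C9 stands at 54% of its change in bond order. As a single figure, on average the two forming and breaking bonds stand at 51% of their change in bond order. The course of the path is also settled: the path runs in one stage, and along the path H9-C9 and H9-C2 change together. The carbon frame shows a C9-C4 bond order of 1.35 at the transition state and a C4-C5 bond order of 1.38. Where does the saddle point stand on the path? The blind forecast that the transition state would be central holds: the transition state is central.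

Only the energy is left. I fix the convention: barriers are counted from the minimum at the reactant end of the path; unless something else is named they are given in electronic energy, in the gas phase, at PBE0-D3(BJ)/def2-SVP//B3LYP-D3(BJ)/def2-SVP. The two ends of the path are separated by a reaction energy in electronic energy between the minima at the two ends of the path at PBE0-D3(BJ)/def2-SVP//B3LYP-D3(BJ)/def2-SVP in the gas phase that comes to 3.1 kcal/mol. The climb comes out as a 42.9 kcal/mol barrier in electronic energy above the minimum at the reactant end of the path at PBE0-D3(BJ)/def2-SVP//B3LYP-D3(BJ)/def2-SVP in the gas phase. Against this number, the blind forecast of 35.0 kcal/mol for the barrier in electronic energy above the minimum at the reactant end of the path at PBE0-D3(BJ)/def2-SVP//B3LYP-D3(BJ)/def2-SVP in the gas phase came out 7.9 kcal/mol too low.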